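`N#CC[CH:1]=[CH2:9].CC(C)[C:4](=[O:5])[O:10][OH:3]>>N#CC[C@@H:1]1[CH2:9][O:3]1.CC(C)[C:4]([OH:5])=[O:10]`

`N#CC[CH:1]=[CH2:9].Clc1ccc([C:4](=[O:5])[O:10][OH:3])cc1>>N#CC[C@H:1]1[CH2:9][O:3]1.Clc1ccc([C:4]([OH:5])=[O:10])cc1`

One class holds both reactions shown: taken from left to right as drawn, either one is an epoxidation of an alkene by a peracid (the Prilezhaev reaction).

Both reactions start from the same alkene: C1 and C9 share a double bond, C9 is a methylene end, and C1 carries a methylene that bears the cyano group. The left-hand side of each pairs this alkene with a peracid, in which C4 has a double bond to O5 and a single bond to O10, and O10 is joined through O3 to H3. The right-hand side of each holds an epoxide and a carboxylic acid. For both members, the bonds C9-O3, C1-O3 and H3-O5 are new on the right-hand side, and O3-H3 and O3-O10 are gone. The epoxide ring consists of C1, C9 and O3, and C9-C1 drops to a single bond. In the acid, O5 carries the former H3, C4-O5 drops to a single bond, and O10-C4 rises to a double bond. The one group that is changed stands on C4. In the isopropyl member, C4 bears the central carbon of an isopropyl group. In the 4-chlorophenyl member, C4 bears a ring carbon of a 4-chlorophenyl group, with the chlorine on the ring carbon opposite. On each side, the group therefore sits directly on an atom whose bonds change: in the peracid on the left-hand side and in the acid on the right-hand side. The alkene and the epoxide do not contain it.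

At neither level is a structure relaxed again: reactants and products stand as optimised at B3LYP-D3(BJ)/def2-SVP; what is compared throughout is the electronic reaction energy in the gas phase; two reaction energies within 1.0 kcal/mol of each other are too close to call; otherwise the more negative one is named as the lower; a reaction energy is, for both members, the difference between the separate, relaxed molecules of the two sides, left-hand side subtracted from right-hand side.

At B3LYP/def2-SVP, -47.8 kcal/mol is computed as the reaction energy of the isopropyl member, -49.0 kcal/mol as that of the 4-chlorophenyl member: a difference of 1.2 kcal/mol, and the 4-chlorophenyl member lies lower.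

The isopropyl member has a reaction energy of -47.3 kcal/mol at B3LYP-D3(BJ)/def2-SVP, the 4-chlorophenyl member one of -48.4 kcal/mol, so that the 4-chlorophenyl member lies 1.1 kcal/mol lower.

The difference, the 4-chlorophenyl member's reaction energy less the isopropyl member's, is itself a reaction energy: that of a formal exchange, the 4-chlorophenyl member's reaction run forwards and the isopropyl member's run backwards.

The step from B3LYP/def2-SVP to B3LYP-D3(BJ)/def2-SVP changes the reaction energy of the isopropyl member by +0.5 kcal/mol and that of the 4-chlorophenyl member by +0.6 kcal/mol; that takes the difference from -1.2 kcal/mol to -1.1 kcal/mol: a change of 0.1 kcal/mol.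

From 412 reactions of this class 570 pairs were formed and counted: a pair's difference changes by a median of 0.1 kcal/mol, against 0.1 kcal/mol for a reaction energy alone, both as sizes; in eight pairs out of ten the change is 0.2 kcal/mol or less; a lower member is named at B3LYP/def2-SVP in 315 pairs; at B3LYP-D3(BJ)/def2-SVP that member stays lower in 309, gives way in none, and the call is too close in 6; that count includes this pair.

In the case of one more pair from this class, estimate the difference at B3LYP-D3(BJ)/def2-SVP by the one at B3LYP/def2-SVP; eight times out of ten the two lie within 0.2 kcal/mol; of the 315 ranked pairs the ranking survives in 309; in this class one reaction energy alone shifts no more than a difference changes: 0.1 kcal/mol against 0.1 kcal/mol in the median; the accuracy of either level is not what these counts test.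

This pair's own difference changes by 0.1 kcal/mol between the two settings, within the rule's 0.2 kcal/mol; the ranking is the same both times: the 4-chlorophenyl member lies lower at B3LYP/def2-SVP and at B3LYP-D3(BJ)/def2-SVP.

How often such an estimate holds was counted on some computed cases of the class; for further cases it may hold less often.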